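Start with what the forecaster had in front of it. You have the same view: the structures, the bonds that change, the level, the medium and the question asked. It saw no number of the calculation, and neither have you so far.

Here is the step: `C1C[C:5](=[O+:1][O-:3])C1.C[OH:7]>>C[O:7][C:5]1([O:1][OH:3])CCC1`. As drawn, from left to right, this step is a gas-phase addition of the O-H bond of a single water or alcohol molecule across a carbonyl oxide. Partner A is `[O-:3][O+:1]=[C:5]1CCC1`, which bears O1, O3 and C5, and partner B is `C[OH:7]`, which bears H7 and O7.

What can you read off the drawing? Partner A carries a four-membered carbon ring. Its ring carbon C5 is double-bonded to O1, which bears a formal positive charge, and O1 is joined to O3, which bears a formal negative charge. Partner B has a methyl group on O7, and H7 sits on the same oxygen. What has to change? Two bonds form and one breaks: C5-O7 forms, O3-H7 forms and O7-H7 breaks, while C5-O1 drops to a single bond. In the product, C5 has four single bonds, two of them into the ring, one to O7 and one to O1, and the former H7 sits on O3.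

So what would you make of that with no computer at hand? The forecaster pictured C5 as partly positive and O3 as carrying the negative charge. It reasoned that O7 could reach C5 as a nucleophile, while H7 would cross to O3 as the basic end. It argued that C5 was already electrophilic and that O3 was basic enough to take the proton without extra activation. The forecaster judged the two ring methylenes too mild as donors to shut down the electrophilicity at C5. It reasoned that a trigonal carbon in a four-membered ring would pull the step toward product on turning tetrahedral. From these points it reasoned toward a figure for the barrier above the complex of the two partners.

And how would the transition state look? The forecaster expected it to be early because it judged the step strongly exothermic. It expected C5-O7 to be only beginning to form at that point. It expected the proton to be partway across to O3.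

Now the calculation itself. The level is ωB97M-V/def2-TZVP//B3LYP-D3(BJ)/def2-SVP in the gas phase and the energies are given in electronic energy with zero-point energy, unless something else is named; a barrier is counted from the complex of the two partners. By bond order is meant the Wiberg bond order in the IAO basis, by charge the IAO charge, at B3LYP-D3(BJ)/def2-SVP.

Which pair of frontier orbitals lies closer? The gap from the HOMO of partner A to the LUMO of partner B at B3LYP-D3(BJ)/def2-SVP, 7.4 eV, is larger than the gap from the HOMO of partner B to the LUMO of partner A at B3LYP-D3(BJ)/def2-SVP, 5.4 eV.

Next, the saddle point: the calculation locates one with a single imaginary frequency of 402i cm-1. Take the bond from O7 to the ring carbon. The path closes with C5-O7 at 1.40 Å at the product end of the path, and the optimised structure has C5-O7 at 2.03 Å at the transition state. The forecast of 2.00 Å for C5-O7 was 0.03 Å too short, which counts as a hit.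

What about the proton? Its new bond closes with O3-H7 at 0.98 Å at the product end of the path, and the structure at the top has O3-H7 at 1.44 Å at the transition state. For this distance, the forecast of 1.55 Å for O3-H7 was 0.11 Å too long. The bond that the proton leaves shows O7-H7 at 0.99 Å at the reactant end of the path and O7-H7 at 1.08 Å at the transition state.

Lengths are one measure, and bond orders are another. The two new bonds carry C5-O7 with a bond order of 0.31 and O3-H7 with a bond order of 0.29, and the old one has O7-H7 with a bond order of 0.59. The bond drawn double in partner A appears as C5-O1 with a bond order of 1.37.

How far has each bond come? C5-O7 stands at 31% of its change in bond order, O3-H7 stands at 23% of its change in bond order and O7-H7 stands at 22% of its change in bond order. On average the three forming and breaking bonds stand at 25% of their change in bond order, and you can add a synchronicity of 0.88 at the transition state. The blind forecast that the transition state would be early holds: the transition state is early. Along the path the bonds change in one stage, and along the path O3-H7 and O7-H7 change together.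

What moves in the imaginary mode? O3-H7 makes up 59% of the stretching of the three forming and breaking bonds in the imaginary mode, C5-O7 makes up 24% of the stretching of the three forming and breaking bonds in the imaginary mode and O7-H7 makes up 17% of the stretching of the three forming and breaking bonds in the imaginary mode. And how much charge crosses between the partners? Partner B has given up 0.04 e of charge at the transition state, and partner A has taken up 0.04 e of charge at the transition state.

Now to the energies. What does the whole step release? The calculation arrives at a reaction energy of -35.1 kcal/mol in electronic energy with zero-point energy between the minima at the two ends of the path at ωB97M-V/def2-TZVP//B3LYP-D3(BJ)/def2-SVP in the gas phase.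

And a surrounding medium, what does that do? Going from the gas phase to the SMD (solvation model based on density) continuum model of toluene at B3LYP-D3(BJ)/def2-SVP, in electronic energy, raises the barrier, counted from the separated molecules, by 2.5 kcal/mol. Going from the gas phase to the SMD (solvation model based on density) continuum model of acetonitrile at B3LYP-D3(BJ)/def2-SVP, in electronic energy, raises the barrier, counted from the separated molecules, by 4.9 kcal/mol.

That leaves the barrier itself. With the saddle point and the minima on both sides kept as optimised at B3LYP-D3(BJ)/def2-SVP, the barrier in electronic energy with zero-point energy above the complex of the two partners in the gas phase comes to 4.4 kcal/mol at B3LYP-D3(BJ)/def2-SVP, 5.8 kcal/mol at B3LYP/6-31G(d), 5.8 kcal/mol at M06-2X/6-311+G(d,p), 4.2 kcal/mol at M06-2X/6-31G(d) and 4.8 kcal/mol at ωB97M-V/def2-TZVP. The blind forecast of 6.0 kcal/mol for the barrier in electronic energy with zero-point energy above the complex of the two partners at ωB97M-V/def2-TZVP//B3LYP-D3(BJ)/def2-SVP in the gas phase was 1.2 kcal/mol too high, which counts as a hit.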